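At the reactant end of the path, before any bond has started to change, all the atoms sit in one molecule, and the whole step as drawn is `O=[C:9]1[CH2:2][CH:4]=[CH:6][C@H:5](c2ccc(C(F)(F)F)cc2)[O:7]1>>O=[C:9]=[O:7].FC(F)(F)c1ccc(/[CH:5]=[CH:6]\[CH:4]=[CH2:2])cc1`. As drawn, from left to right, this step is a retro-hetero-Diels-Alder loss of carbon dioxide from a 3,6-dihydro-2-pyranone to a diene.

The starting material is `O=[C:9]1[CH2:2][CH:4]=[CH:6][C@H:5](c2ccc(C(F)(F)F)cc2)[O:7]1`, a six-membered ring of five carbons and one oxygen. Walk round it from the carbonyl. C9 is the ester carbon, double-bonded to its outer oxygen and single-bonded to the ring oxygen O7 and to C2. C2 is a methylene group carrying two hydrogens. Next comes C4, joined by the ring's double bond to C6, and each of these two carbons carries one hydrogen and nothing else. C5 closes the way back to O7. C5 is the one stereocentre of the molecule, and it bears a hydrogen and a phenyl ring with a trifluoromethyl group para to the point of attachment. Its other neighbours are O7 and the alkene carbon C6.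

Two molecules come out. One is `O=[C:9]=[O:7]`, carbon dioxide, built from C9, O7 and the outer oxygen. The other is the diene `[CH2:2]=[CH:4]/[CH:6]=[CH:5]\c1ccc(C(F)(F)F)cc1`, a chain of four carbons running C2, C4, C6, C5, with a methylene end at C2 and the aryl group on C5. The phenyl ring and its trifluoromethyl group pass through unchanged as drawn.

Two bonds break: C2-C9, which ties the methylene group to the ester carbon, and C5-O7, which ties the ring oxygen to the carbon bearing the aryl group. Nothing new joins atoms that were apart. The rest is bookkeeping among bonds already there. C2-C4 rises to a double bond. C6-C5 rises to a double bond. C4-C6 drops to a single bond, and O7-C9 rises to a double bond. C5 is no longer a stereocentre in the diene, and the aryl group now sits on a double-bond carbon. The ester carbon C9 ends with two double bonds to oxygen.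

At B3LYP-D3(BJ)/def2-SVP in the gas phase: electronic energies, counted from the minimum at the reactant end of the path; a bond's progress is the share made of its change in Wiberg bond order between the path's two ends. This step's barrier is 38.0 kcal/mol and its reaction energy -2.0 kcal/mol. The saddle point in numbers: C2-C9 1.78 Å (bond order 0.61) and C5-O7 2.24 Å (bond order 0.24). On the mean the two breaking bonds have come 56% of their way at the saddle point; the 409 steps of its class computed alike show a median of 53%, eight of ten between 50% and 56%: this step lies at the upper edge of that span, within a point of its end. Up to a reaction energy of -0.4 kcal/mol, their median, these steps make up the half with the lower reaction energies, with saddle points at a median of 53%; the other half at 54%: within a point of each other: in this class the two halves do not part; this step is of the half with the lower reaction energies. Beside two other classes computed alike, from the most downhill on, each with its median reaction energy and the median of how far the bonds have come at its saddle points: a 1,3-dipolar cycloaddition of a nitrile oxide to an alkene, 1,461 steps: -34.6 kcal/mol, 26%; a transfer of two hydrogens from an amine borane to a carbonyl group, 97 steps: -15.3 kcal/mol, 38%; this step's class, 409 steps: -0.4 kcal/mol, 53%. Of every 100 steps of this step's class 0 have the bond in C2-C9's place further along at the saddle point, 100 the one in C5-O7's place, and in 0 the two are level or no call can be made; in this step C5-O7 is the further along. Within 3 points of the median of this step's class: there lie eight of ten or more of its steps, and so much a next step of the class has to allow for. With the geometries unchanged, a better level, ωB97M-V/def2-TZVP, gives this step a barrier of 45.9 kcal/mol. At ωB97M-V/def2-TZVP the median reaction energy for the 1,3-dipolar cycloaddition of a nitrile oxide to an alkene would be about -45 kcal/mol in place of -34.6 kcal/mol.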